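The question is what number the barrier of this step stands for once the kind of energy, the level and the medium are chosen.

The step is drawn as `C[N:7]([CH2:5][CH:8]=[CH2:3])[C:2](c1ccc(Cl)cc1)=[CH2:1]>>C/[N:7]=[C:2](/c1ccc(Cl)cc1)[CH2:1][CH2:3][CH:8]=[CH2:5]`. N7 carries a methyl group, and C2 carries a chlorophenyl ring. C1 is the methylene end of the C1-C2 double bond, and C5 is the methylene of the allyl chain on N7, with C3 at the far end of that chain. C1-C3 forms and N7-C5 breaks. C2-N7 rises to a double bond and C1-C2 drops to a single bond, while C5-C8 rises to a double bond and C8-C3 drops to a single bond. The reacting atoms form a ring of six atoms at the transition state, a chair.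

The step drawn here, read from left to right, is a Claisen-type [3,3]-sigmatropic rearrangement of an allyl vinyl or allyl aryl ether, sulfide or amine.

The forecaster reasoned that the nitrogen would donate electron density into the C1-C2 double bond. It reasoned that this donation would lower the barrier against an all-carbon analogue. It thought that a breaking carbon-nitrogen single bond would help as well. It expected the chlorophenyl group to change the barrier only slightly. The forecaster judged that an imine would be more stable than the corresponding enamine. It thought that the new carbon-carbon bond would be strong. It concluded that the step should run downhill.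

Unless the sentence names something else, read every energy as electronic energy at ωB97M-V/def2-TZVP on geometries from B3LYP-D3(BJ)/def2-SVP in the gas phase and every barrier as measured from the reactant at its lowest located minimum. For the step as drawn, the calculation finds a 37.2 kcal/mol barrier above the reactant at its lowest located minimum, in electronic energy at ωB97M-V/def2-TZVP//B3LYP-D3(BJ)/def2-SVP in the gas phase. The blind forecast of 27.0 kcal/mol for the barrier in electronic energy above the reactant at its lowest located minimum at ωB97M-V/def2-TZVP//B3LYP-D3(BJ)/def2-SVP in the gas phase proved 10.2 kcal/mol too low.

Zero-point energy is the next kind, with a 36.3 kcal/mol barrier above the reactant at its lowest located minimum, in electronic energy with zero-point energy at ωB97M-V/def2-TZVP//B3LYP-D3(BJ)/def2-SVP in the gas phase as the result. Enthalpy comes next, as a 35.8 kcal/mol barrier above the reactant at its lowest located minimum, in enthalpy at ωB97M-V/def2-TZVP//B3LYP-D3(BJ)/def2-SVP in the gas phase. Harmonic free energy then appears as a 37.7 kcal/mol barrier above the reactant at its lowest located minimum, in free energy (harmonic, 1 M) at ωB97M-V/def2-TZVP//B3LYP-D3(BJ)/def2-SVP in the gas phase.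

The treatment of low modes after Grimme gives each vibration an entropy between that of a harmonic oscillator and that of a free rotor, closer to the rotor the softer the vibration, while zero-point energy and enthalpy stay harmonic. This treatment yields a 37.1 kcal/mol barrier above the reactant at its lowest located minimum, in free energy (low modes after Grimme, 1 M) at ωB97M-V/def2-TZVP//B3LYP-D3(BJ)/def2-SVP in the gas phase.

Turning to the level of theory, keeping the structures of the saddle point and of the minima on both sides as B3LYP-D3(BJ)/def2-SVP gave them, the barrier in electronic energy above the reactant at its lowest located minimum in the gas phase is 32.8 kcal/mol at B3LYP-D3(BJ)/def2-SVP, 32.4 kcal/mol at B3LYP-D3(BJ)/def2-TZVP, 35.7 kcal/mol at M06-2X/6-311+G(d,p), 34.2 kcal/mol at PBE0-D3(BJ)/def2-SVP and 37.2 kcal/mol at ωB97M-V/def2-TZVP.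

The medium comes at the end of this survey. Going from the gas phase to the SMD (solvation model based on density) continuum model of toluene at B3LYP-D3(BJ)/def2-SVP, in electronic energy, moves the barrier, counted from the reactant at its lowest located minimum, by 0.3 kcal/mol: the two values count as about the same. Going from the gas phase to the SMD (solvation model based on density) continuum model of acetonitrile at B3LYP-D3(BJ)/def2-SVP, in electronic energy, moves the barrier, counted from the reactant at its lowest located minimum, by 0.7 kcal/mol: the two values count as about the same.

The path ends with a -6.8 kcal/mol reaction energy between the minima at the two ends of the path, in electronic energy at ωB97M-V/def2-TZVP//B3LYP-D3(BJ)/def2-SVP in the gas phase. The blind forecast of -14.0 kcal/mol for the reaction energy in electronic energy between the reactant and the product, each at its lowest located minimum at ωB97M-V/def2-TZVP//B3LYP-D3(BJ)/def2-SVP in the gas phase proved 7.5 kcal/mol too low.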